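Look at what sits on the reacting atoms as you read this reaction: `CC1(C[CH3:6])N=N1.O=[C:5]=[NH:9]>>CC1(C[CH2:6][C:5](=O)[NH2:9])N=N1`. This step is classed by the bonds that change in it: a carbon-carbon bond forms, a hydrogen-nitrogen bond forms, a carbon-hydrogen bond breaks and a carbon-nitrogen double bond becomes a single bond; the other members are steps that start from two molecules, taken from a public data set and computed anew, that share this pattern. For the class it counts which bonds change and which of them share an atom, nothing else in the molecules; no member has more than 10 non-hydrogen atoms.

What do you have on the left? One molecule carries a three-membered ring of one carbon and two nitrogens, with a nitrogen-nitrogen double bond. The ring carbon bears a methyl group and an ethyl group. C6 is the terminal carbon of that ethyl group: a methyl carbon with H6 among its three hydrogens, attached to the methylene that links it to the ring carbon. The partner is isocyanic acid. Its central carbon, C5, has one double bond to oxygen and one to N9, and N9 bears a single hydrogen. Which bonds change? C6-H6 breaks, and H6 is taken up by N9 in the new bond N9-H6. C6-C5 forms, joining the end of the ethyl group to the central carbon of the partner, and C5-N9 drops to a single bond. At the saddle point, C6, C5, N9 and H6 form a ring of four atoms. What is new in the product? A primary amide ends the chain: C5 now bears C6, and N9 is an amino nitrogen with two hydrogens, while C6 is now a methylene.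

The geometries come from B3LYP-D3(BJ)/def2-SVP; the barriers, electronic energies in the gas phase, count from the separated molecules. From M06-2X/def2-TZVP to ωB97M-V/def2-TZVP this step's barrier goes from 69.1 kcal/mol to 68.6 kcal/mol: by -0.5 kcal/mol. Its class, 76 steps computed alike, has a median of -0.9 kcal/mol for that change, with eight of ten from -1.6 kcal/mol to +0.5 kcal/mol: this step lies inside that span. Here the allowance outweighs the class's median move, -0.9 kcal/mol; for a next step of this class computed alike, add the class's median to its barrier at M06-2X/def2-TZVP and allow 1.4 kcal/mol either way for the barrier at ωB97M-V/def2-TZVP: in the class itself that held for eight of ten or more of the steps. If nothing is added, this step's barrier at M06-2X/def2-TZVP is 0.5 kcal/mol off the one at ωB97M-V/def2-TZVP; adding the median gives 68.2 kcal/mol and leaves 0.4 kcal/mol: within the allowance. This step is itself among the 76 steps counted.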